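Which bonds have to be made in `N#C[C:3]1=[CH:9][CH:6]=[CH:1]CC1.COC(=O)[C:2]#[C:8]C(F)(F)F>>COC(=O)[C:2]1=[C:8](C(F)(F)F)[C@H:1]2CC[C@:3]1(C#N)[CH:9]=[CH:6]2`? Two new bonds form, C3-C2 and C1-C8. Look at where they land: C3 carries the cyano group, C2 the ester group and C8 the trifluoromethyl group. And what has to break? Nothing breaks outright, but the drawn bond orders have to change. C3-C9 drops to a single bond, C6-C1 drops to a single bond, and C9-C6 rises to a double bond. C2-C8, drawn triple on the left, is drawn double on the right. At the saddle point the reacting atoms form a ring of six atoms.

As drawn, from left to right, this step is a Diels-Alder reaction with an alkyne as the dienophile. Turning an acyl group about its bond to the alkyne carbon can give more than one saddle point, and only one of them is given here, so its barrier is not shown to be the lowest; in a check of twelve reactions of ester and ketone alkynes (b3lyp-d3bj with def2-svp, three starts each, one group turned) two or three were found, the next about as high as the lowest on ten.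

The saddle point and the minima on both sides were optimised at B3LYP-D3(BJ)/def2-SVP, and every other level you meet here is a single point on those geometries. You now have two questions to carry along. How high is the barrier, and what is the reaction energy? And how far do these numbers differ from level to level?

Energies are given in electronic energy at B3LYP-D3(BJ)/def2-SVP in the gas phase and a barrier is counted from the separated molecules, unless something else is named. Start with the geometry's own level, where the calculation gives a barrier of 5.5 kcal/mol at B3LYP-D3(BJ)/def2-SVP in the gas phase, in electronic energy, above the separated molecules. Beside it stands a -54.3 kcal/mol reaction energy at B3LYP-D3(BJ)/def2-SVP in the gas phase, in electronic energy, between the separate, relaxed molecules of the two sides.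

What happens with B3LYP-D3(BJ)/def2-TZVP, where the basis set is the one change in the name? You get a barrier of 10.6 kcal/mol at B3LYP-D3(BJ)/def2-TZVP//B3LYP-D3(BJ)/def2-SVP in the gas phase, in electronic energy, above the separated molecules. For the two sides of the reaction, you have a -45.7 kcal/mol reaction energy at B3LYP-D3(BJ)/def2-TZVP//B3LYP-D3(BJ)/def2-SVP in the gas phase, in electronic energy, between the separate, relaxed molecules of the two sides. Set against B3LYP-D3(BJ)/def2-SVP, B3LYP-D3(BJ)/def2-TZVP//B3LYP-D3(BJ)/def2-SVP raises the barrier, counted from the separated molecules, by 5.1 kcal/mol; both barriers are in electronic energy in the gas phase.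

Now take B3LYP/6-31G(d). Here you read a barrier of 17.8 kcal/mol at B3LYP/6-31G(d)//B3LYP-D3(BJ)/def2-SVP in the gas phase, in electronic energy, above the separated molecules. The two sides stand at a -41.3 kcal/mol reaction energy at B3LYP/6-31G(d)//B3LYP-D3(BJ)/def2-SVP in the gas phase, in electronic energy, between the separate, relaxed molecules of the two sides. Set against B3LYP-D3(BJ)/def2-SVP, B3LYP/6-31G(d)//B3LYP-D3(BJ)/def2-SVP raises the barrier, counted from the separated molecules, by 12.3 kcal/mol; both barriers are in electronic energy in the gas phase.

Next, keep the basis set of the geometry's own level and change the functional, which brings you to PBE0-D3(BJ)/def2-SVP. What comes out? On the same geometries you get a barrier of 4.5 kcal/mol at PBE0-D3(BJ)/def2-SVP//B3LYP-D3(BJ)/def2-SVP in the gas phase, in electronic energy, above the separated molecules. For the two sides you find a -64.0 kcal/mol reaction energy at PBE0-D3(BJ)/def2-SVP//B3LYP-D3(BJ)/def2-SVP in the gas phase, in electronic energy, between the separate, relaxed molecules of the two sides. Set against B3LYP-D3(BJ)/def2-SVP, PBE0-D3(BJ)/def2-SVP//B3LYP-D3(BJ)/def2-SVP moves the barrier, counted from the separated molecules, by 1.0 kcal/mol: the two values count as about the same; both barriers are in electronic energy in the gas phase.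

Two levels remain. Take ωB97X-D/def2-TZVP to begin with: the calculation arrives at a barrier of 15.6 kcal/mol at ωB97X-D/def2-TZVP//B3LYP-D3(BJ)/def2-SVP in the gas phase, in electronic energy, above the separated molecules. Its counterpart for the two sides is a -52.5 kcal/mol reaction energy at ωB97X-D/def2-TZVP//B3LYP-D3(BJ)/def2-SVP in the gas phase, in electronic energy, between the separate, relaxed molecules of the two sides. Set against B3LYP-D3(BJ)/def2-SVP, ωB97X-D/def2-TZVP//B3LYP-D3(BJ)/def2-SVP raises the barrier, counted from the separated molecules, by 10.1 kcal/mol; both barriers are in electronic energy in the gas phase.

And the final level, ωB97M-V/def2-TZVP? You read a barrier of 13.1 kcal/mol at ωB97M-V/def2-TZVP//B3LYP-D3(BJ)/def2-SVP in the gas phase, in electronic energy, above the separated molecules. With it comes a -56.7 kcal/mol reaction energy at ωB97M-V/def2-TZVP//B3LYP-D3(BJ)/def2-SVP in the gas phase, in electronic energy, between the separate, relaxed molecules of the two sides. Set against B3LYP-D3(BJ)/def2-SVP, ωB97M-V/def2-TZVP//B3LYP-D3(BJ)/def2-SVP raises the barrier, counted from the separated molecules, by 7.6 kcal/mol; both barriers are in electronic energy in the gas phase.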